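The groups on the reacting atoms can be taken straight from the drawing: `C/[N:5]=[N+:2](\C)[N-:8]C(=O)C(F)(F)F.C[C:4](CC#N)=[CH2:9]>>C[N:5]1[N:2](C)[N:8](C(=O)C(F)(F)F)[CH2:9][C@@:4]1(C)CC#N`. The step drawn here, read from left to right, is a 1,3-dipolar cycloaddition of an azimine to an alkene.

Take the azimine `C/[N:5]=[N+:2](\C)[N-:8]C(=O)C(F)(F)F` along its chain of three nitrogens. At one end stands N5, which carries a methyl group and is joined to the central N2 by a double bond. N2 carries the second methyl group and the formal positive charge. At the other end stands N8, with the formal negative charge; it is joined to N2 by a single bond and carries a trifluoroacetyl group, bonded through its carbonyl carbon. The two methyl groups sit on neighbouring nitrogens, and the carbonyl group sits on the nitrogen at the opposite end of the chain from N5.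

The alkene `[CH2:9]=[C:4](C)CC#N` has its carbon-carbon double bond between C4 and C9. C9 is a bare methylene end, with two hydrogens and no other group. C4 carries a methyl group and a cyanomethyl group, whose cyano group is separated from C4 by one methylene carbon and takes no part in the bond changes.

The labels say how the two molecules join. N5 meets C4, and N5-C4 forms; N8 meets C9, and N8-C9 forms. In the same step N5-N2 drops to a single bond and C4-C9 drops to a single bond. The central N2 gains no bond to carbon.

What is new in `C[N:2]1[N:8](C(=O)C(F)(F)F)[CH2:9][C@@:4](C)(CC#N)[N:5]1C` is a saturated five-membered ring of three nitrogens and two carbons, with the formal charges gone. C4 now bears a methyl group, a cyanomethyl group, N5 and C9, and it is a stereocentre, drawn with one configuration. C9 is now a methylene between N8 and C4.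

Geometries from B3LYP-D3(BJ)/def2-SVP; on them electronic energies in the gas phase, barriers from the separated molecules. The path computed for this step runs through the endo saddle point. The barrier of this step: 14.0 kcal/mol at M06-2X/def2-TZVP; 13.4 kcal/mol at ωB97M-V/def2-TZVP; the move, -0.6 kcal/mol. Among the 162 steps of its class computed alike the median move is -0.6 kcal/mol; between -1.4 kcal/mol and +0.2 kcal/mol lie eight of ten: this step lies inside that span. For a next step of this class computed alike: add the class's median to the barrier at M06-2X/def2-TZVP and allow for 0.8 kcal/mol: in eight of ten or more of these steps the sum lay that near the barrier at ωB97M-V/def2-TZVP. On this step itself 14.0 kcal/mol with the median added gives 13.4 kcal/mol, 0.0 kcal/mol from the 13.4 kcal/mol at ωB97M-V/def2-TZVP: within that allowance; without the median added the miss is 0.6 kcal/mol; this step is itself among the 162 steps counted.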